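`[H]/N=C1/[CH-:2][C:7](C)(C)[N+:3]1=C`

Two methyl groups sit on C7; its neighbour N3 carries a positive charge and a methylene group joined by a double bond, and its other neighbour C2 carries one hydrogen and a negative charge: `[H]/N=C1/[CH-:2][C:7](C)(C)[N+:3]1=C>>[H]/N=C(/[CH:2]=[C:7](C)C)[N:3]=C`. Sorted by what happens to the bonds, this step stands with steps that start from one molecule, from a public data set, recomputed alike, in which likewise a carbon-nitrogen bond breaks and a carbon-carbon single bond becomes a double bond. In the steps of one class the same bonds change and the same ones share an atom; the members have at most 10 non-hydrogen atoms. The reactant is a single molecule built on a four-membered ring of three carbons and one nitrogen. C7 is bonded to both C2 and N3, and a further ring carbon links C2 and N3. That carbon carries an imine group outside the ring, a double bond to a nitrogen with one hydrogen on it. The two formal charges cancel, so the molecule as drawn is neutral overall. N3 has three neighbours, all carbons: C7, the imine carbon and the methylene carbon. Both bonds that change meet at C7. C7-N3 breaks, and the ring opens there. C7-C2 rises to a double bond. The product is an open chain without charges: C7 now bears a double bond to C2 beside its two methyl groups, and N3 has the imine carbon and the methylene carbon as its two neighbours. Gas phase, electronic energies, barriers from the minimum at the reactant end of the path; the geometries come from B3LYP-D3(BJ)/def2-SVP. Between B3LYP-D3(BJ)/def2-SVP and ωB97M-V/def2-TZVP this step's barrier moves by +1.3 kcal/mol: from 11.3 kcal/mol to 12.6 kcal/mol. Of its class 87 steps are computed alike: for them that move has a median of +2.2 kcal/mol, and eight of ten lie between +0.6 kcal/mol and +4.3 kcal/mol: this step lies inside that span. The barrier at B3LYP-D3(BJ)/def2-SVP with the class's median added came within 2.1 kcal/mol of the barrier at ωB97M-V/def2-TZVP in eight of ten or more of these steps: allow for as much on a next step of the class. This step's own barriers, 11.3 kcal/mol at B3LYP-D3(BJ)/def2-SVP and 12.6 kcal/mol at ωB97M-V/def2-TZVP, differ by 1.3 kcal/mol; the class's median added gives a sum of 13.5 kcal/mol, 0.9 kcal/mol away: within the allowance. This step is itself among the 87 steps counted.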